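Let us put the reactant on the board, `CC(C)(C)OC(=O)[C@@:2]1(C)[CH2:4][C:5](=O)[O:3]1`, and read what sits where. We have a four-membered ring made of C2, C4, C5 and O3. C2 is a quaternary carbon: it carries a methyl group and a tert-butyl ester group, and it is bonded to the ring oxygen O3 and to the methylene carbon C4. C5 is the ring carbonyl carbon, held between C4 and O3. On the other side of the arrow we draw `CC(C)(C)OC(=O)[C:2](C)=[CH2:4]` and `O=[C:5]=[O:3]`, an alkene that keeps the methyl and the ester group on C2, and carbon dioxide.

Comparing the two sides, the bookkeeping is plain. C4-C5 breaks and C2-O3 breaks. C4-C2 rises to a double bond, and O3-C5 rises to a double bond. The ring comes apart across two opposite edges, and the two edges that stay become the two new double bonds.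

What do we want to know? Do the two ring bonds go together or one after the other? Where on the way does the top of the climb lie, and how high is it?

We write our conventions on the board. On the bonds, by bond order is meant the Wiberg bond order in the IAO basis, by charge the IAO charge. And for the energies, unless something else is named, an energy here is an electronic energy at B3LYP-D3(BJ)/def2-SVP in the gas phase, and a barrier is counted from the minimum at the reactant end of the path.

Now we walk along the path from the reactant end. At our opening stop we keep an eye on the two breaking bonds, the one from the quaternary carbon to the ring oxygen and the one from the methylene to the carbonyl carbon. In the calculation, 24% into the stretch of the path in which the bonds change, the electronic energy at B3LYP-D3(BJ)/def2-SVP in the gas phase stands at 20.4 kcal/mol above the minimum at the reactant end of the path; C4-C5 is 1.54 Å long (bond order 0.90), C2-O3 is 1.90 Å long (0.62).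

How does the sequence of the two bonds come out over the whole path? The computed bond orders settle it: along the path C4-C5 lags behind C2-O3.

Next we ask for the top. On the location, the transition state comes at 56% of the stretch of the path in which the bonds change. The saddle point has the carbonyl group of the tert-butyl ester s-trans to the forming C4-C2 double bond, and for its height the path itself has a barrier of 34.4 kcal/mol in electronic energy above the minimum at the reactant end of the path at B3LYP-D3(BJ)/def2-SVP in the gas phase. Beside it we write the single-point value on the same geometry, a barrier of 41.0 kcal/mol in electronic energy above the minimum at the reactant end of the path at ωB97M-V/def2-TZVP//B3LYP-D3(BJ)/def2-SVP in the gas phase.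

Beyond the top, what is left to look at is how the two fragments stand to each other near the product end: what remains between C4 and C5, what remains between C2 and O3, and where the energy stands. Close to the end of the stretch, 98% into the stretch of the path in which the bonds change, the electronic energy at B3LYP-D3(BJ)/def2-SVP in the gas phase stands at 7.3 kcal/mol above the minimum at the reactant end of the path; C4-C5 is 2.22 Å long (bond order 0.09), C2-O3 is 2.41 Å long (0.01).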